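Which bonds have to be made and broken between the labelled atoms of `CC/[CH:8]=[CH:5]/[CH2:4][O:3][C:7](OC)=[CH2:2]>>CC[C@H:8]([CH2:2][C:7](OC)=[O:3])[CH:5]=[CH2:4]`? One bond forms, C2-C8, and one breaks, O3-C4.

The step drawn here, read from left to right, is a Claisen-type [3,3]-sigmatropic rearrangement of an allyl vinyl or allyl aryl ether, sulfide or amine.

What does the reactant hold at these atoms? It is an open chain with no ring, and O3 links its two carbon fragments. On one side stands C4, a methylene carbon joined to C5, and C5 is doubly bonded to C8. That double bond is drawn trans, with C4 on C5 and an ethyl group on C8 on opposite sides, and C5 and C8 each carry one hydrogen. On the other side stands C7, which bears O3, a methoxy group and a double bond to C2, a methylene end.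

What becomes of the other bonds between the reacting atoms? C7-O3 rises to a double bond and C2-C7 drops to a single bond. C4-C5 rises to a double bond and C5-C8 drops to a single bond. The methoxy group stays on C7 and the ethyl group stays on C8.

What is new in the product? It is an open-chain methyl ester with C7 as its carbonyl carbon. C8 is now a stereocentre, drawn with one configuration, and bears a hydrogen, the ethyl group, C2 and a vinyl group made of C5 and C4.

Which atoms make up the saddle point's ring? There the reacting atoms C2, C7, O3, C4, C5 and C8 form a ring of six atoms, a chair.

Counted from the reactant at its lowest located minimum: electronic energies, gas phase, geometries from B3LYP-D3(BJ)/def2-SVP throughout. This step's barrier is 20.1 kcal/mol at B3LYP-D3(BJ)/def2-SVP and 24.8 kcal/mol at ωB97M-V/def2-TZVP: it moves by +4.7 kcal/mol. Eight of ten of the 2,091 steps of its class computed alike show a move between +4.8 kcal/mol and +7.6 kcal/mol, with a median of +6.1 kcal/mol: this step lies under the lower end of that span. The barrier at B3LYP-D3(BJ)/def2-SVP with the class's median added came within 1.5 kcal/mol of the barrier at ωB97M-V/def2-TZVP in eight of ten or more of these steps: allow for as much on a next step of the class. This step's own sum, 26.2 kcal/mol, misses its barrier at ωB97M-V/def2-TZVP by 1.4 kcal/mol: within the allowance.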